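How far along its path does the saddle point of `N#C[C:2]#[N+:6][O-:1].O=C1CCC[CH:4]=[C:7]1Cl>>N#C[C:2]1=[N:6][O:1][C@:7]2(Cl)C(=O)CCC[C@H:4]12` lie, and which bonds have to be made and broken on the way?

Start with the bonds. C2-C4 forms and O1-C7 forms, so two new bonds have to be made. Among the bonds already present, none breaks outright: C2-N6 drops from a triple to a double bond, C4-C7 drops to a single bond, and N6-O1 is drawn as a single bond on both sides of the arrow.

The step drawn here, read from left to right, is a 1,3-dipolar cycloaddition of a nitrile oxide to an alkene.

Take the molecules in turn. In the nitrile oxide `N#C[C:2]#[N+:6][O-:1]` the chain runs from a cyano group through C2 to N6 and on to O1. C2 carries the cyano group as its one substituent and is joined to N6 by the triple bond. N6 bears the positive formal charge, and O1, the terminal atom at that end, bears the negative one.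

The alkene `O=C1CCC[CH:4]=[C:7]1Cl` is a six-membered ring holding a ketone, and the double bond of the ring runs between C4 and C7. C7 carries a chlorine atom and is bonded directly to the carbonyl carbon. C4 carries a hydrogen atom and is bonded to a methylene group, and three methylene groups in a row lead from C4 round the ring to the carbonyl carbon. The two ends of the double bond thus differ as drawn: one bears chlorine and stands next to the ketone, the other bears hydrogen.

Which end of the nitrile oxide goes to which end of the alkene? The product `N#C[C:2]1=[N:6][O:1][C@:7]2(Cl)C(=O)CCC[C@H:4]12` tells us: C2 joins C4, the carbon bearing hydrogen, and O1 joins C7, the carbon bearing chlorine. In that product C2, N6, O1, C7 and C4 make up a new five-membered ring, which shares the C4-C7 bond with the six-membered ring of the ketone. C2 keeps its cyano group and has its double bond to N6. C7 now holds chlorine, O1, C4 and the carbonyl carbon, while C4 holds hydrogen, C2, C7 and a ring methylene group.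

At the saddle point of this step the reacting atoms form a ring of five atoms.

How far a bond has come means the share that it has made of its change in Wiberg bond order between the path's two ends; energies are electronic, at B3LYP-D3(BJ)/def2-SVP, in the gas phase, counted from the complex of the two partners.

This step's barrier is 17.1 kcal/mol and its reaction energy -27.6 kcal/mol.

At the saddle point C2-C4 measures 2.14 Å (bond order 0.32) and O1-C7 measures 2.50 Å (bond order 0.15).

25%: so far, on the mean, the two forming bonds have come at the saddle point; over 1,461 steps of the class, computed alike, the median is 26%, and the middle eight tenths run from 21% to 31%: this step lies inside that span.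

Of these steps the half with a reaction energy of -34.6 kcal/mol or under has its saddle points at a median of 24%, the other half at 29%: in this class the bonds have come less far at the saddle points of the more downhill steps; this step is of the less downhill half.

Three classes computed alike, in the order of their median reaction energies, each with that median and with the median of how far the bonds have come at its saddle points: this step's class, 1,461 steps: -34.6 kcal/mol, 26%; a hetero-Diels-Alder reaction of a diene with a heterodienophile, 614 steps: -15.4 kcal/mol, 43%; a 1,5-electrocyclisation of a vinyldiazo compound to a 3H-pyrazole, 58 steps: -2.4 kcal/mol, 41%.

Eight of ten or more of the steps of this step's class keep within 5 points of its median; allow for as much on a next step of the class; less far the more downhill that next step is. On the same geometries the more reliable ωB97M-V/def2-TZVP puts this step's reaction energy about 12 kcal/mol lower than B3LYP-D3(BJ)/def2-SVP does, which would make it about -40 kcal/mol. At ωB97M-V/def2-TZVP the median reaction energy for this step's class would be about -45 kcal/mol in place of -34.6 kcal/mol. At ωB97M-V/def2-TZVP the median reaction energy for the 1,5-electrocyclisation of a vinyldiazo compound to a 3H-pyrazole would be about -9 kcal/mol in place of -2.4 kcal/mol.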